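Notes for later, so I can redo this one from the drawing alone. At the reactant end sit two partners, `C[N+:6](=[CH2:1])[CH2-:9]` and `Clc1ccc(C[C:4]#[CH:8])cc1`, and the step as drawn is `C[N+:6](=[CH2:1])[CH2-:9].Clc1ccc(C[C:4]#[CH:8])cc1>>C[N:6]1[CH2:1][CH:8]=[C:4](Cc2ccc(Cl)cc2)[CH2:9]1`.

Start with the charged partner. N6 carries a methyl group and two methylene ends, C1 and C9. C1 is drawn double to N6, which holds the positive charge; C9 is drawn single to N6 and holds the negative charge. Then the other partner. C4 and C8 share the triple bond. C8 is the terminal carbon with its hydrogen, and C4 bears the chlorobenzyl group through a methylene link.

The product is `C[N:6]1[CH2:1][CH:8]=[C:4](Cc2ccc(Cl)cc2)[CH2:9]1`, a ring of five atoms: N6, C1, C8, C4 and C9. Two bonds form, C1-C8 and C9-C4. So the terminal carbon C8 ends up beside C1, and C4, with its chlorobenzyl group, beside C9. C1-N6 drops to a single bond. C8-C4 is drawn triple on the left and double on the right. The product carries no formal charge.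

The step drawn here, read from left to right, is a 1,3-dipolar cycloaddition of an azomethine ylide to an alkyne.

Two things stay open from the drawing alone: where on the path the energy peaks, and how high that peak stands. Conventions for these notes: unless something else is named, barriers are counted from the complex of the two partners and given in electronic energy, in the gas phase, at B3LYP-D3(BJ)/def2-SVP. Bond orders are Wiberg bond orders in the IAO basis and charges are IAO charges.

Watch four atoms along the path: C1 and C8 as one pair, C9 and C4 as the other.

Where does the transition state lie? The transition state is reached at 24% of the stretch of the path in which the bonds change. The pairs C1-C8 and C9-C4 are the ones to look at there. In the calculation, once 24% of the stretch of the path in which the bonds change lies behind, the electronic energy at B3LYP-D3(BJ)/def2-SVP in the gas phase has come to 3.2 kcal/mol above the complex of the two partners; C1-C8 measures 2.53 Å (bond order 0.20), C9-C4 measures 2.51 Å (0.19).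

How high is the climb to that point? It comes out as a 3.2 kcal/mol barrier at B3LYP-D3(BJ)/def2-SVP in the gas phase, in electronic energy, above the complex of the two partners. Beside it stands a 4.5 kcal/mol barrier at ωB97M-V/def2-TZVP//B3LYP-D3(BJ)/def2-SVP in the gas phase, in electronic energy, above the complex of the two partners.

How far have the two forming bonds come at the transition state? At the transition state the two forming bonds stand, on average, at 18% of their change in bond order; under 40% counts as early and over 60% as late, so it is early; the per cent of the stretch measures something else, the place on the way. Along the path the bonds change in one stage.

Keep C1, C8, C9 and C4 in view as the path goes on. On the computed path, once 74% of the stretch of the path in which the bonds change lies behind, the electronic energy at B3LYP-D3(BJ)/def2-SVP in the gas phase has come to 34.2 kcal/mol below the complex of the two partners; C1-C8 measures 1.94 Å (bond order 0.80), C9-C4 measures 1.86 Å (0.81).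

The path goes on beyond the point at 74% of that stretch: the energy there is still 45.4 kcal/mol above the minimum at the product end of the path. The calculation puts the step at a -79.6 kcal/mol reaction energy at B3LYP-D3(BJ)/def2-SVP in the gas phase, in electronic energy, between the minima at the two ends of the path.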